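`[CH:6]#[CH:3].COc1cccc([S:5][OH:7])c1`

Which of the bonds C6-H7, C3-S5 and O7-H7 are made and which are broken in `[CH:6]#[CH:3].COc1cccc([S:5][OH:7])c1>>COc1cccc([S@@:5]([CH:3]=[CH2:6])=[O:7])c1`, and what stands at the reacting atoms on each side? As drawn, from left to right, this step is a syn addition of a sulfenic acid to an alkyne over five centres, giving the vinyl sulfoxide.

C6-H7 and C3-S5 are the two new bonds on the product side, and O7-H7 is the one bond that is gone. On the left stand two molecules. One is ethyne, whose carbons C3 and C6 share a triple bond and carry one hydrogen each. The other is the sulfenic acid: a benzene ring bears a methoxy group and, meta to it, S5, and S5 is singly bonded to O7, which carries H7. On the right stands one molecule, the vinyl sulfoxide. H7 passes from O7 to C6. C6 now carries two hydrogens, the former H7 and its own, and is the terminal methylene end of a vinyl group, while C3 carries one hydrogen and is bonded to S5. C3 and C6 share a double bond in the product. S5 bears three groups: the aryl ring, the vinyl group through C3, and O7, now drawn with a double bond to sulfur and carrying no hydrogen. The product is drawn with a defined configuration at S5, which the sulfenic acid, with two substituents on sulfur, lacks.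

All energies are electronic energies in the gas phase; by reaction energy is meant the difference between the separate, relaxed molecules of the two sides; both levels are run on one set of geometries, from B3LYP-D3(BJ)/def2-SVP. From B3LYP/def2-SVP to B3LYP-D3(BJ)/def2-SVP this step's reaction energy goes from -21.9 kcal/mol to -27.1 kcal/mol: the reaction energy shifts by -5.2 kcal/mol. In this class, with 339 steps counted, the shift has a median of -6.9 kcal/mol, eight of ten from -9.5 kcal/mol to -5.3 kcal/mol; this step is among those counted and lies over that span. As to a further step of the class, take 6.9 kcal/mol off the value at B3LYP/def2-SVP, and the result estimates that step's reaction energy at B3LYP-D3(BJ)/def2-SVP; 2.6 kcal/mol is the margin, as far as that span reaches from the median; what the margin covers is the shift's spread among the counted steps, not the error of either level. On this step: -21.9 kcal/mol less 6.9 kcal/mol gives -28.8 kcal/mol, where B3LYP-D3(BJ)/def2-SVP gives -27.1 kcal/mol, a gap of 1.7 kcal/mol, inside the margin; without the median shift the two values lie 5.2 kcal/mol apart; a step beyond the span's end nearer the median can still lie inside the margin, which is the span's longer side.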